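At the reactant end two molecules lie side by side, with every bond still as drawn. One is the amine `CC(C)[CH2:7][NH2:2]`, in which C7 carries H7 and is bonded to N2, which carries H2. The other is `N=[C:5]=[NH:1]`, a carbon atom C5 held between two nitrogen atoms, one of them N1.

The products are `[H]/[N:2]=[CH:7]\C(C)C` and `[H]/N=[CH:5]\[NH2:1]`. Reading one side against the other shows what has to happen. H7 leaves C7 and ends on C5, so C7-H7 breaks and C5-H7 forms. H2 leaves N2 and ends on N1, so N2-H2 breaks and N1-H2 forms. In the drawn structures C7-N2 rises to a double bond and N1-C5 drops to a single bond. The atoms C7, H7, C5, N1, H2 and N2 close a ring of six atoms at the transition state.

Several things are open. Does the path run through an intermediate? Where on it does the transition state lie? Do the two hydrogen atoms cross in one motion, or one after the other? And how high is the barrier?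

Two conventions come in here. For the bonds, charges are IAO charges and bond orders are Wiberg bond orders in the IAO basis. For the energies, barriers are counted from the complex of the two partners; unless something else is named they are given in electronic energy, in the gas phase, at B3LYP-D3(BJ)/def2-SVP.

How many stages are there? In the calculation, the path runs in one stage.

Where do the two hydrogen atoms stand near the start of the stretch, and how distant are C5 and N1 from them? The optimised path has a point there: 3% into the stretch of the path in which the bonds change, the electronic energy at B3LYP-D3(BJ)/def2-SVP in the gas phase stands at 17.3 kcal/mol above the complex of the two partners; C5-H7 is 1.81 Å long (bond order 0.06), N1-H2 is 2.02 Å long (0.04), C7-H7 is 1.11 Å long (0.87), N2-H2 is 1.01 Å long (0.88).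

The next thing to look for is the top of the profile. As for its place, the transition state lies at 47% of the stretch of the path in which the bonds change. Taking the bonds as the yardstick, judged by how far the bond changes have come, the transition state is central.

What does the climb cost? The saddle point stands for a barrier of 38.8 kcal/mol in electronic energy above the complex of the two partners at B3LYP-D3(BJ)/def2-SVP in the gas phase. A single-point energy on the same geometry yields a barrier of 47.0 kcal/mol in electronic energy above the complex of the two partners at ωB97M-V/def2-TZVP//B3LYP-D3(BJ)/def2-SVP in the gas phase.

How are the four bonds to hydrogen divided at the saddle point? On the carbon side, C7-H7 and C5-H7 are about equally far along at the transition state. Set against the nitrogen side, at the transition state, C5-H7 is further along than N1-H2.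

Just beyond the top, the thing to watch is each hydrogen atom between its old and its new partner: H7 between C7 and C5, H2 between N2 and N1. The computed path shows that 51% into the stretch of the path in which the bonds change, the electronic energy at B3LYP-D3(BJ)/def2-SVP in the gas phase stands at 38.4 kcal/mol above the complex of the two partners; C5-H7 is 1.20 Å long (bond order 0.64), N1-H2 is 1.57 Å long (0.26), C7-H7 is 1.53 Å long (0.27), N2-H2 is 1.13 Å long (0.64).

There remains the question of sequence for the two new bonds over the whole path. Here C5-H7 reaches half of its change at 42% of the stretch of the path in which the bonds change, and N1-H2 reaches half of its change at 59% of that stretch. For the pair of new bonds, along the path N1-H2 lags behind C5-H7.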